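`C=C[CH:4]=[C:5]=O.C1CO[CH:3]=[CH:7]C1`

Two bonds have to be made, C4-C3 and C5-C7, and the double bonds C4-C5 and C7-C3 have to become single bonds in the reaction `C=C[CH:4]=[C:5]=O.C1CO[CH:3]=[CH:7]C1>>C=C[C@@H:4]1[C:5](=O)[C@H:7]2CCCO[C@@H:3]12`. The step drawn here, read from left to right, is a [2+2] cycloaddition of a ketene with an alkene to a cyclobutanone. On the left stands the ketene `C=C[CH:4]=[C:5]=O`: C5 is its central carbon, double-bonded to oxygen and to C4, and C4 carries one hydrogen and a vinyl group. Its partner is the alkene `[CH:7]1=[CH:3]OCCC1`, a six-membered ring of five carbons and one oxygen with its double bond between C3 and C7. C3 is bonded to the ring oxygen, C7 to a ring methylene, and each of the two carries one hydrogen. On the right stands one molecule, `C=C[C@@H:4]1[C:5](=O)[C@H:7]2CCCO[C@@H:3]12`. Its four-membered ring consists of C4, C5, C7 and C3, with C5 as the carbonyl carbon. The new bond C4-C3 joins the vinyl-bearing carbon to the oxygen-bearing carbon, and the new bond C5-C7 joins the carbonyl carbon to the carbon bearing the ring methylene. The six-membered ring shares C7-C3 with the four-membered ring, which makes the product a fused bicyclic ketone. The drawing gives C3, C4 and C7 defined configurations. All energies are electronic energies in the gas phase; reaction energies are differences between the separate, relaxed molecules of the two sides; one set of geometries, optimised at B3LYP-D3(BJ)/def2-SVP, serves both levels. This step's reaction energy is -19.4 kcal/mol at B3LYP-D3(BJ)/def2-SVP and -12.9 kcal/mol at B3LYP-D3(BJ)/def2-TZVP: a shift of +6.5 kcal/mol. Among the 85 steps counted for this class, the median shift is +6.3 kcal/mol and eight of ten fall between +5.6 kcal/mol and +7.1 kcal/mol; among those counted, this step lies inside that span. As to a further step of the class, its reaction energy at B3LYP-D3(BJ)/def2-SVP plus 6.3 kcal/mol stands for the one at B3LYP-D3(BJ)/def2-TZVP, give or take 0.8 kcal/mol (how far that span reaches from its median); that margin is on the change of level alone. Applied to this step, the rule turns -19.4 kcal/mol into -13.1 kcal/mol (plus 6.3 kcal/mol); at B3LYP-D3(BJ)/def2-TZVP the calculation gives -12.9 kcal/mol; the difference, 0.2 kcal/mol, is inside the margin. This step's reaction energy is better taken from ωB97M-V/def2-TZVP, which on the same geometries gives -21.4 kcal/mol.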